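A: Start with the groups in `C[C:3](=O)[O:9]/[C:2](C)=[CH:8]\[C:4](c1cccc([N+](=O)[O-])c1)=[O:6]>>C[C:3](=O)[O:6]/[C:4](c1cccc([N+](=O)[O-])c1)=[CH:8]\[C:2](C)=[O:9]`. On the left, an acetyl group sits on O9, with C3 as its carbonyl carbon. O9 is bonded to C2, and C2 also carries a methyl group.

B: And next to C2?

A: C8, a carbon with one hydrogen, joined to C2 by a double bond. A single bond runs from C8 to C4, and C4 is a ketone carbon: it bears O6 as its carbonyl oxygen and a phenyl ring with a nitro group meta to the point of attachment.

B: So O9 and O6 stand at the two ends of one chain, with C2, C8 and C4 between them. Where is the acetyl group on the right?

A: On O6. In the product C3 is bonded to O6, and O9 is the carbonyl oxygen of a methyl ketone at C2.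

B: Is the carbon chain itself altered?

A: Its connections stay as they are: the methyl group remains on C2 and the aryl ring on C4. The double bond in the chain now joins C8 to C4.

B: Which bonds at C3 are made and lost?

A: One of each: O6-C3 forms and O9-C3 breaks. The rest of the acetyl group travels with C3 unchanged, and no bond in the nitrophenyl ring changes.

B: How do the two sides compare as structures?

A: Both are the same kind of structure: an acetoxy group on one end of a carbon-carbon double bond, a ketone carbonyl on the other. They differ in which end bears the methyl group and which bears the aryl ring.

B: How high is the pass for carrying C3 across from O9 to O6?

A: Each number in a solvent rests on single points at the gas-phase geometries, in electronic energy at B3LYP-D3(BJ)/def2-SVP, and is set against the gas phase; the barrier is counted from the minimum at the reactant end of the path; up to 0.5 kcal/mol counts as about the same. For this shift of the acetyl group the calculation finds a barrier of 12.4 kcal/mol in the gas phase.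

B: The conductor-like model raises the barrier by 0.3 kcal/mol in acetonitrile and raises it by 0.2 kcal/mol in toluene: both count as about the same as in the gas phase.

A: SMD lowers the barrier by 0.1 kcal/mol in acetonitrile and lowers it by 0.2 kcal/mol in toluene: both count as about the same as in the gas phase.

B: For each solvent the two continuum models, the conductor-like one and SMD, give barriers within 0.5 kcal/mol of each other.

A: The charges are IAO charges. The labelled atoms are the acetyl carbon C3, the two oxygens O9 and O6, and the chain carbons C2, C8 and C4; at them O6-C3 forms, O9-C3 breaks, C4-C8 and C2-O9 each rise to a double bond, and O6-C4 and C8-C2 each drop to a single bond.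

B: At the transition state the labelled atoms bear 0.12 e more charge, signs aside, than at the reactant end of the path. Of every 100 steps computed alike whose labelled atoms bear over 0.10 e more charge, signs aside, at the transition state, acetonitrile in the conductor-like model lowers the barrier in 62, leaves it about the same in 21 and raises it in 17: this step is one of the 21 with about the same barrier; in SMD acetonitrile leaves this step's barrier about the same.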